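In `c1c[c:1]([O:5][CH2:2][CH:6]=[CH2:3])[cH:9][c:7](-c2ccoc2)c1>>C1=C[C:1](=[O:5])[C@@H:9]([CH2:3][CH:6]=[CH2:2])[C:7](c2ccoc2)=C1`, the oxygen O5 sits on the ring carbon C1 and carries the allyl chain through C2, while C9, next to C1, bears a hydrogen and has the furyl-bearing carbon C7 as its other neighbour. As drawn, from left to right, this step is a Claisen-type [3,3]-sigmatropic rearrangement of an allyl vinyl or allyl aryl ether, sulfide or amine. The new bond C9-C3 forms and O5-C2 breaks. C1-O5 rises to a double bond, C6-C3 drops to a single bond and C2-C6 rises to a double bond. C9 keeps its hydrogen and becomes a saturated centre, so the benzene ring of the ether ends as a dienone ring. At the saddle point the six atoms C1, O5, C2, C6, C3 and C9 form a ring with the shape of a boat.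

The forecaster reasoned that the climb should start from the barrier of the parent allyl phenyl ether. The forecaster judged that a boat should cost more than a chair. Delivering the allyl group to C9 beside the furyl-bearing C7 would add a further cost. The forecaster reasoned that the new carbonyl and the new carbon-carbon bond would pay well for the lost carbon-oxygen bond. It reasoned that giving up the benzene ring would cost more. It expected some help from conjugation of the furyl group with the new diene and some cost at the new saturated centre C9. The forecaster concluded that the product should lie above the ether.

For what follows, unless the sentence names something else, read every energy as electronic energy at ωB97M-V/def2-TZVP on geometries from B3LYP-D3(BJ)/def2-SVP in the gas phase and every barrier as measured from the reactant at its lowest located minimum. The calculation gives the step a barrier of 43.5 kcal/mol at ωB97M-V/def2-TZVP//B3LYP-D3(BJ)/def2-SVP in the gas phase, in electronic energy, above the reactant at its lowest located minimum. The blind forecast of 38.0 kcal/mol for the barrier in electronic energy above the reactant at its lowest located minimum at ωB97M-V/def2-TZVP//B3LYP-D3(BJ)/def2-SVP in the gas phase came out 5.5 kcal/mol too low.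

The path itself offers a second starting point. From there comes a barrier of 43.1 kcal/mol at ωB97M-V/def2-TZVP//B3LYP-D3(BJ)/def2-SVP in the gas phase, in electronic energy, above the minimum at the reactant end of the path.

The structures now stay fixed while the level of theory changes. Level after level on the same structures (the saddle point and the minima on both sides, from B3LYP-D3(BJ)/def2-SVP), the barrier in electronic energy above the reactant at its lowest located minimum in the gas phase reads 36.3 kcal/mol at B3LYP-D3(BJ)/def2-SVP, 43.5 kcal/mol at M06-2X/6-311+G(d,p), 45.1 kcal/mol at M06-2X/def2-TZVP, 40.2 kcal/mol at PBE0-D3(BJ)/def2-SVP and 43.5 kcal/mol at ωB97M-V/def2-TZVP. Taken one at a time, going from B3LYP-D3(BJ)/def2-SVP to PBE0-D3(BJ)/def2-SVP//B3LYP-D3(BJ)/def2-SVP, in electronic energy in the gas phase, raises the barrier, counted from the reactant at its lowest located minimum, by 3.9 kcal/mol. Likewise, going from B3LYP-D3(BJ)/def2-SVP to M06-2X/6-311+G(d,p)//B3LYP-D3(BJ)/def2-SVP, in electronic energy in the gas phase, raises the barrier, counted from the reactant at its lowest located minimum, by 7.2 kcal/mol. In the same way, going from B3LYP-D3(BJ)/def2-SVP to M06-2X/def2-TZVP//B3LYP-D3(BJ)/def2-SVP, in electronic energy in the gas phase, raises the barrier, counted from the reactant at its lowest located minimum, by 8.8 kcal/mol.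

The step leads to the dienone `C=CC[C@@H]1C(=O)C=CC=C1c1ccoc1`. Its path closes with a reaction energy of 7.7 kcal/mol at ωB97M-V/def2-TZVP//B3LYP-D3(BJ)/def2-SVP in the gas phase, in electronic energy, between the minima at the two ends of the path. The geometry's own level has a reaction energy of 8.3 kcal/mol at B3LYP-D3(BJ)/def2-SVP in the gas phase, in electronic energy, between the minima at the two ends of the path. The calculation also has a reaction energy of 7.4 kcal/mol at ωB97M-V/def2-TZVP//B3LYP-D3(BJ)/def2-SVP in the gas phase, in electronic energy, between the reactant and the product, each at its lowest located minimum. The blind forecast of 7.0 kcal/mol for the reaction energy in electronic energy between the reactant and the product, each at its lowest located minimum at ωB97M-V/def2-TZVP//B3LYP-D3(BJ)/def2-SVP in the gas phase came out 0.4 kcal/mol too low, which counts as a hit.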